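`CC(C)(C)O[C:4](=[CH2:9])[CH2:1][Se@@:8](C)=[O:5]>>CC(C)(C)O[C:4]([CH2:9][O:5][Se:8]C)=[CH2:1]`

`C[Si](C)(C)O[C:4](=[CH2:9])[CH2:1][Se@:8](C)=[O:5]>>C[Si](C)(C)O[C:4]([CH2:9][O:5][Se:8]C)=[CH2:1]`

Each of the two reactions drawn here, read from left to right, is a [2,3]-sigmatropic rearrangement of an allylic sulfoxide or selenoxide (the Mislow-Evans type).

The single change in constitution between the two structures is the group on the oxygen at C4: a tert-butyl in the tert-butoxy member, a trimethylsilyl in the trimethylsiloxy member. Everything else is drawn alike, except for the configuration at Se8, which is opposite in the two reactants and has no effect on the barriers. Each reactant is an allylic selenoxide. Se8 carries a methyl group and O5, drawn double-bonded, and it is attached to the methylene carbon C1. C1 is joined to C4, and C4 is joined by a double bond to the terminal methylene carbon C9. In both members, C9-O5 forms and C1-Se8 breaks. Se8-O5 drops to a single bond, C9-C4 drops to a single bond, and C4-C1 rises to a double bond. The reacting atoms C1, C4, C9, O5 and Se8 make a ring of five atoms at the transition state. Worth remembering where the varied group sits: on C4, the middle carbon of the allyl unit, an atom that keeps its three neighbours and stands next to both C1 and C9, the carbons that change partner. In each product O5 bridges C9 and Se8, Se8 keeps its methyl group, and C4 keeps its group and now carries the double bond to C1, a terminal methylene.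

No structure is optimised anew for the other kind of energy: geometries and harmonic frequencies are those of B3LYP-D3(BJ)/def2-SVP; a barrier means, for both members, the height above the reactant at its lowest located minimum; the level B3LYP-D3(BJ)/def2-SVP and the gas phase hold for every barrier here; gaps of 1.0 kcal/mol or less are left uncalled; for the free energies every molecule counts as an ideal gas at 1 atm and 298.15 K.

The tert-butoxy member comes to a barrier of 13.4 kcal/mol in electronic energy, the trimethylsiloxy member to one of 14.6 kcal/mol: the tert-butoxy member has the lower one, by 1.2 kcal/mol.

In free energy, the tert-butoxy member has a barrier of 13.7 kcal/mol and the trimethylsiloxy member one of 14.9 kcal/mol: the two lie 1.2 kcal/mol apart, and the tert-butoxy member has the lower barrier.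

The barriers move by +0.3 kcal/mol for the tert-butoxy member and by +0.3 kcal/mol for the trimethylsiloxy member between electronic energy and free energy: taken as the trimethylsiloxy member's barrier less the tert-butoxy member's, the gap is +1.2 kcal/mol before the change and after, no move to the tenth.

Over 156 counted pairs, made of 125 reactions of this class, by size, the median move is 0.3 kcal/mol for a barrier and 0.4 kcal/mol for a gap, and eight gaps of ten move by 0.9 kcal/mol or less; the order that is called in electronic energy, in 86 pairs, stands in free energy in 76, is turned round in none and is too close to call in 10; the count holds this pair too.

For a further pair of this class, the gap in electronic energy stands for the gap in free energy, give or take 0.9 kcal/mol in eight cases of ten; a barrier by itself moves by 0.3 kcal/mol in the median, no further than a gap (0.4 kcal/mol); the 0.9 kcal/mol comes from the spread of the gaps' moves and holds nothing of the error of the harmonic treatment.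

With 0.0 kcal/mol, the move of this pair's gap lies within the 0.9 kcal/mol that eight of ten keep; the tert-butoxy member has the lower barrier in electronic energy and in free energy alike: the order holds.

How often such an estimate holds was counted on some computed cases of the class; for further cases it may hold less often.

With the geometries unchanged, a better level, ωB97M-V/def2-TZVP, gives electronic barriers of 23.6 kcal/mol for the tert-butoxy member and 23.0 kcal/mol for the trimethylsiloxy member. By those values the two barriers are too close to rank. In free energy, by the same corrections as above, they become 23.9 kcal/mol for the tert-butoxy member and 23.3 kcal/mol for the trimethylsiloxy member, so there the two barriers are too close to rank.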